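Notes on `CC(=O)N(C)[C:1](=[CH2:8])[CH2:6][N:4]=[N+:7]=[N-:9]>>CC(=O)N(C)[C:1]([CH2:8][N:9]=[N+:7]=[N-:4])=[CH2:6]`: the bond to make is N9-C8 and the bond to break is N4-C6. The step drawn here, read from left to right, is a [3,3]-sigmatropic shift of an allylic azide (Winstein rearrangement). The molecules on the two sides of this step are the same, though atoms have changed places: the step is degenerate. C1 is a doubly bonded carbon with three neighbours: the methylene end C8, which holds the double bond, the methylene C6, and an amide nitrogen that carries a methyl group and an acetyl group. C8 and C6 each carry two hydrogens. C6 bears the azide through N4, and the chain runs N4, N7, N9, with the formal plus charge on N7 and the formal minus charge on N9, the free end. The reacting atoms make a chain of six: C8, C1, C6, N4, N7, N9. N9 and C8 are its two ends, and N4 and C6 are its middle two. In the same step, C1-C8 drops to a single bond and C6-C1 rises to a double bond. New in the product: C8 bears the azide through N9, C6 is the methylene end, and N4 is the free end of the azide, with the formal minus charge. On geometries from B3LYP-D3(BJ)/def2-SVP throughout: electronic energies in the gas phase, with barriers from the reactant at its lowest located minimum. Between B3LYP/def2-SVP and B3LYP-D3(BJ)/def2-SVP this step's barrier moves by -0.5 kcal/mol: from 27.8 kcal/mol to 27.3 kcal/mol. The moves of 141 steps computed alike in its class have the median -2.5 kcal/mol; eight of ten are found in the span from -3.1 kcal/mol to -1.7 kcal/mol: this step lies over the upper end of that span. Take the barrier at B3LYP/def2-SVP of a next step computed alike and add the median of its class; the barrier at B3LYP-D3(BJ)/def2-SVP should lie within 0.8 kcal/mol of that: eight of ten or more of the steps counted came within the allowance. The bare distance between this step's two barriers is 0.5 kcal/mol; the median puts the sum at 25.3 kcal/mol, a distance of 2.0 kcal/mol: outside the allowance; on this step the median added makes the miss larger, not smaller. This step is one of the 141 steps counted.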